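Three groups sit on or next to the reacting atoms in `C/[N:1]=[C:6](\C(F)(F)F)[O:9][c:2]1ccc(-c2ccoc2)cc1>>C[N:1]([C:6](C(F)(F)F)=[O:9])[c:2]1ccc(-c2ccoc2)cc1`: a methyl group on N1, a trifluoromethyl group on C6, and an aryl group bonded through its ring carbon C2 to O9. As drawn, from left to right, this step is a Chapman rearrangement.

The reactant is an aryl imidate. Its reacting atoms make up an open chain that runs N1, C6, O9, C2, and the two ends of that chain, N1 and C2, share no bond in the reactant. C6 stands in the middle of the chain's nitrogen and oxygen, with a double bond to N1, a single bond to O9 and the trifluoromethyl group as its third attachment. N1 carries the methyl group as its one substituent besides C6. The aryl group is a para-disubstituted benzene ring: opposite C2 it carries a furan ring, joined through a furan carbon that does not itself bear the furan oxygen. No atom of the furan ring is among the labelled reacting atoms.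

In this step, C2-N1 forms and C2-O9 breaks, so the aryl group passes from oxygen to nitrogen. C6 stays bonded to both N1 and O9 on both sides of the arrow; O9-C6 rises to a double bond and C6-N1 drops to a single bond. The product is a tertiary trifluoroacetamide: N1 now bears the aryl group through C2 beside its methyl group and C6, and O9 is a carbonyl oxygen bonded to C6 alone.

The geometries come from B3LYP-D3(BJ)/def2-SVP; the barriers, electronic energies in the gas phase, count from the reactant at its lowest located minimum. The barrier of this step: 43.9 kcal/mol at B3LYP-D3(BJ)/def2-SVP; 42.1 kcal/mol at B3LYP-D3(BJ)/def2-TZVP; the move, -1.8 kcal/mol. Over 102 steps of the class, computed alike, that change has a median of -0.5 kcal/mol; its middle eight tenths run from -1.8 kcal/mol to +0.1 kcal/mol: this step lies at the lower edge of that span. A small median move, -0.5 kcal/mol: on a next step of this class computed alike allow for 1.3 kcal/mol around the barrier at B3LYP-D3(BJ)/def2-SVP with the median added: so near the sum came to the barrier at B3LYP-D3(BJ)/def2-TZVP in eight of ten or more of these steps. For this step too the sum came within the allowance: 43.4 kcal/mol, 1.3 kcal/mol from its barrier at B3LYP-D3(BJ)/def2-TZVP.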